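Student: How high is the barrier of this step, and what exactly does that number count?

Tutor: Let us start with the drawing, because everything else hangs on it: `c1ccc([N+:7](=[CH2:3])[O-:5])cc1.Clc1ccc([C:8]#[CH:4])cc1>>Clc1ccc([C:8]2=[CH:4][CH2:3][N:7](c3ccccc3)[O:5]2)cc1`. On the left, N7 carries a phenyl group, the oxygen O5 and the methylene carbon C3. N7 bears the formal positive charge and O5 the negative one. In the other molecule, C4 is the terminal carbon of the triple bond and still has its hydrogen, while C8 carries the para-chlorophenyl group. On the right, two bonds form, C3-C4 and O5-C8, and C3-N7 drops to a single bond. The product holds a ring of five atoms: C3, C4, C8, O5 and N7.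

As drawn, from left to right, this step is a 1,3-dipolar cycloaddition of a nitrone to an alkyne.

Someone forecasting from these structures alone would have to start from the triple bond. The forecaster reasoned that an alkyne should react somewhat less readily than an alkene, because the triple bond would have to bend and its pi system would be held tightly. The forecaster thought that the chlorine should lower the alkyne frontier orbitals slightly and help a little. For the end of the step, the forecaster reasoned that the weak second pi bond of the triple bond would be consumed. The forecaster expected two new sigma bonds in place of two pi bonds to leave the product well downhill.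

Now we need a convention before any energy can mean something: energies are given in electronic energy at ωB97M-V/def2-TZVP//B3LYP-D3(BJ)/def2-SVP in the gas phase and a barrier is counted from the separated molecules, unless something else is named. On that footing the calculation finds a barrier of 8.9 kcal/mol in electronic energy above the separated molecules at ωB97M-V/def2-TZVP//B3LYP-D3(BJ)/def2-SVP in the gas phase. On the barrier, the blind forecast of 18.0 kcal/mol for the barrier in electronic energy above the separated molecules at ωB97M-V/def2-TZVP//B3LYP-D3(BJ)/def2-SVP in the gas phase turned out 9.1 kcal/mol too high.

Your second question begins with the zero. The two partners can first settle into a complex, and that minimum at the reactant end of the path is a starting point of its own. The same saddle point then carries a barrier of 15.6 kcal/mol in electronic energy above the complex of the two partners at ωB97M-V/def2-TZVP//B3LYP-D3(BJ)/def2-SVP in the gas phase. Counted from the complex of the two partners the barrier in electronic energy at B3LYP-D3(BJ)/def2-SVP in the gas phase is 9.0 kcal/mol higher than counted from the separated molecules. Keep basis-set superposition in mind: with a double-zeta basis, partners that sit close use each other's basis functions, so the complex and the saddle point both come out a few kcal/mol too low relative to the separated molecules.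

A quoted barrier also carries the name of its method, so let us keep the structures and look at that next. Keeping the structures of the saddle point and of the minima on both sides as B3LYP-D3(BJ)/def2-SVP gave them, the barrier in electronic energy above the separated molecules in the gas phase is 3.5 kcal/mol at B3LYP-D3(BJ)/def2-SVP, 2.3 kcal/mol at PBE0-D3(BJ)/def2-SVP, 5.9 kcal/mol at PBE0-D3(BJ)/def2-TZVP, 9.4 kcal/mol at ωB97X-D/6-311+G(d,p) and 8.9 kcal/mol at ωB97M-V/def2-TZVP. Now take the shifts one at a time. From B3LYP-D3(BJ)/def2-SVP to PBE0-D3(BJ)/def2-SVP//B3LYP-D3(BJ)/def2-SVP the barrier, counted from the separated molecules, falls by 1.2 kcal/mol; both barriers are in electronic energy in the gas phase. Next, from B3LYP-D3(BJ)/def2-SVP to PBE0-D3(BJ)/def2-TZVP//B3LYP-D3(BJ)/def2-SVP the barrier, counted from the separated molecules, rises by 2.4 kcal/mol; both barriers are in electronic energy in the gas phase. Finally, from B3LYP-D3(BJ)/def2-SVP to ωB97X-D/6-311+G(d,p)//B3LYP-D3(BJ)/def2-SVP the barrier, counted from the separated molecules, rises by 5.9 kcal/mol; both barriers are in electronic energy in the gas phase.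

That leaves the place where the step leads. The step delivers a reaction energy of -54.3 kcal/mol in electronic energy between the separate, relaxed molecules of the two sides at ωB97M-V/def2-TZVP//B3LYP-D3(BJ)/def2-SVP in the gas phase. The blind forecast of -40.0 kcal/mol for the reaction energy in electronic energy between the separate, relaxed molecules of the two sides at ωB97M-V/def2-TZVP//B3LYP-D3(BJ)/def2-SVP in the gas phase turned out 14.3 kcal/mol too high. The path has a reaction energy of -48.2 kcal/mol in electronic energy between the minima at the two ends of the path at ωB97M-V/def2-TZVP//B3LYP-D3(BJ)/def2-SVP in the gas phase. The same path also carries a reaction energy of -46.6 kcal/mol in electronic energy between the minima at the two ends of the path at B3LYP-D3(BJ)/def2-SVP in the gas phase.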